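Start with what is drawn on the page. `N#CC[N:3]=[N+:7]=[N-:2]` is a chain of three nitrogens, N3, N7 and N2, and N3 carries a methylene with a cyano group on it. The chain has a formal plus on N7 and a formal minus on N2. `[CH2:5]=[C:6](C)OCC` has one carbon-carbon double bond, C5-C6. C5 is a methylene end with two hydrogens, and C6 carries a methyl group and an ethoxy group.

The step drawn here, read from left to right, is a 1,3-dipolar cycloaddition of an azide to an alkene.

In `CCO[C@:6]1(C)[CH2:5][N:3](CC#N)[N:7]=[N:2]1` the two partners are joined in a five-membered ring of N3, N7, N2, C6 and C5, and no formal charges remain. N3 keeps its arm with the cyano group. C6 now has four different neighbours: the ethoxy oxygen, the methyl carbon, N2 and C5. Two bonds form, N3-C5 and N2-C6. C5-C6 drops to a single bond, and so does N3-N7.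

At the saddle point the reacting atoms form a ring of five atoms. That saddle point and the minima on both sides were optimised at B3LYP-D3(BJ)/def2-SVP, and every other level here is a single point on those geometries. How high is the saddle point, then, and what does the whole step come to? And how far does each figure shift when the level changes and the geometries stay put?

Energies are given in electronic energy at B3LYP-D3(BJ)/def2-SVP in the gas phase, unless something else is named, and a barrier is counted from the separated molecules. For the climb to the saddle point, the calculation arrives at a 16.2 kcal/mol barrier in electronic energy above the separated molecules at B3LYP-D3(BJ)/def2-SVP in the gas phase. The whole step comes out with a reaction energy of -28.5 kcal/mol in electronic energy between the separate, relaxed molecules of the two sides at B3LYP-D3(BJ)/def2-SVP in the gas phase.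

The first single point leaves the dispersion term off and keeps the basis set. This calculation has a 24.3 kcal/mol barrier in electronic energy above the separated molecules at B3LYP/def2-SVP//B3LYP-D3(BJ)/def2-SVP in the gas phase. For the whole step it has a reaction energy of -21.1 kcal/mol in electronic energy between the separate, relaxed molecules of the two sides at B3LYP/def2-SVP//B3LYP-D3(BJ)/def2-SVP in the gas phase. At B3LYP-D3(BJ)/def2-SVP, in electronic energy, the D3(BJ) dispersion term lowers the barrier, counted from the separated molecules, by 8.1 kcal/mol.

Next in line is ωB97M-V/def2-TZVP, with its own functional and its own basis set. Here the climb comes out as a 23.3 kcal/mol barrier in electronic energy above the separated molecules at ωB97M-V/def2-TZVP//B3LYP-D3(BJ)/def2-SVP in the gas phase. The whole step stands at a reaction energy of -31.5 kcal/mol in electronic energy between the separate, relaxed molecules of the two sides at ωB97M-V/def2-TZVP//B3LYP-D3(BJ)/def2-SVP in the gas phase. In electronic energy in the gas phase, the change from B3LYP-D3(BJ)/def2-SVP to ωB97M-V/def2-TZVP//B3LYP-D3(BJ)/def2-SVP raises the barrier, counted from the separated molecules, by 7.1 kcal/mol.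

One more single point remains, again on the same structures. The climb there is a 21.9 kcal/mol barrier in electronic energy above the separated molecules at ωB97X-D/6-311+G(d,p)//B3LYP-D3(BJ)/def2-SVP in the gas phase. For the whole step the calculation has a reaction energy of -32.2 kcal/mol in electronic energy between the separate, relaxed molecules of the two sides at ωB97X-D/6-311+G(d,p)//B3LYP-D3(BJ)/def2-SVP in the gas phase. In electronic energy in the gas phase, the change from B3LYP-D3(BJ)/def2-SVP to ωB97X-D/6-311+G(d,p)//B3LYP-D3(BJ)/def2-SVP raises the barrier, counted from the separated molecules, by 5.7 kcal/mol.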